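Of the two bonds that this ring closure has to make, which has come further by the time the system crosses its saddle point? The reaction as drawn is `CC[C:7]#[N+:8][CH2-:2].C[C:9](C)=[N:4]C(F)(F)F>>CC[C:7]1=[N:8][CH2:2][N:4](C(F)(F)F)[C:9]1(C)C`. As drawn, from left to right, this step is a 1,3-dipolar cycloaddition of a nitrile ylide to an imine. To keep the molecules apart by name, partner A is `[CH2-:2][N+:8]#[C:7]CC`, which bears C2, C7 and N8, and partner B is `C[C:9](C)=[N:4]C(F)(F)F`, which bears N4 and C9.

Start with what the drawing alone gives. The product holds a five-membered ring. Two bonds form, C7-C9 and C2-N4. C9-N4 drops to a single bond and C7-N8 from a triple to a double bond, while C2-N8 is drawn single on both sides. C7 carries an ethyl group, C9 two methyl groups and N4 a trifluoromethyl group; C2 is a methylene end with a formal negative charge, beside N8 with its formal positive charge. Do the two new bonds keep pace, or does one run ahead? The structures leave that open.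

So to the saddle point, and to the lengths there. The optimised structure has C7-C9 at 2.17 Å and C2-N4 at 2.70 Å at the transition state. Lengths alone leave the progress of each bond open, and for that, bond orders are Wiberg bond orders in the IAO basis, at B3LYP-D3(BJ)/def2-SVP. How far has each new bond come? C7-C9 stands at 35% of its change in bond order at the transition state, and C2-N4 stands at 13% of its change in bond order. C7-C9 is further along than C2-N4 at the transition state. What of two of the older bonds at that point? The structure carries a C9-N4 bond order of 1.50 at the transition state and a C2-N8 bond order of 1.59. Where on the path does this point lie? The two forming bonds have made 24% of their change in bond order on average, and this is an early transition state.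

What does it cost to bend each partner into that shape? For the energies ahead, unless something else is named, an energy here is an electronic energy at ωB97M-V/def2-TZVP on geometries from B3LYP-D3(BJ)/def2-SVP in the gas phase, and a barrier is counted from the separated molecules. The electronic distortion energy of partner A at B3LYP-D3(BJ)/def2-SVP in the gas phase, 6.5 kcal/mol, is smaller than that of partner B, 9.3 kcal/mol. Set against this cost is an electronic interaction energy of -19.8 kcal/mol between the two distorted partners at the transition state at B3LYP-D3(BJ)/def2-SVP in the gas phase. Which partner gives electrons to the other? The orbitals offer one measure: the gap from the HOMO of partner B to the LUMO of partner A at B3LYP-D3(BJ)/def2-SVP, 7.6 eV, is larger than the gap from the HOMO of partner A to the LUMO of partner B at B3LYP-D3(BJ)/def2-SVP, 4.1 eV.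

How high is the saddle point, then? The calculation arrives at a barrier in electronic energy above the complex of the two partners at ωB97M-V/def2-TZVP//B3LYP-D3(BJ)/def2-SVP in the gas phase that comes to 6.9 kcal/mol. Beside it stands a barrier in electronic energy above the separated molecules at ωB97M-V/def2-TZVP//B3LYP-D3(BJ)/def2-SVP in the gas phase that comes to -0.8 kcal/mol. Counted from the separated molecules this barrier is negative: the two first bind to a complex 7.7 kcal/mol below them, and the saddle point still lies below where they started.

Where does the step end? The finished ring has C7-C9 at 1.54 Å at the product end of the path and C2-N4 at 1.47 Å. The step closes with a -69.4 kcal/mol reaction energy in electronic energy between the separate, relaxed molecules of the two sides at ωB97M-V/def2-TZVP//B3LYP-D3(BJ)/def2-SVP in the gas phase.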